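`[Cl:3][C:7][Cl:4].CCC[C:8]#[C:2]C(F)(F)F`

C7 carries two chlorines, Cl3 and Cl4, and nothing else. C8 carries a propyl group and C2 a trifluoromethyl group, and those two carbons share a triple bond. The step as drawn is `[Cl:3][C:7][Cl:4].CCC[C:8]#[C:2]C(F)(F)F>>CCC[C:8]1=[C:2](C(F)(F)F)[C@@:7]1([Cl:3])[Cl:4]`.

As drawn, from left to right, this step is an addition of a singlet carbene to an alkyne (a cyclopropene forms).

Two bonds form, C7-C8 and C7-C2, and a three-membered ring closes. C8-C2 is drawn double in the product.

The forecaster reasoned that the carbene would act as an electrophile. It reasoned that the trifluoromethyl group on C2 would pull electron density out of the triple bond. The forecaster expected a poorer nucleophile and a barrier above that of a simple dialkyl alkyne. The forecaster argued that the transition state would bear some of the cost of the new ring. For the whole step, the forecaster reasoned that two new sigma bonds in exchange for one pi bond would pay out energy. It expected the cost of the ring and the chlorines' stabilizing of the carbene to take back part of that gain, so the step should release energy, though less than a carbene addition to an alkene would.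

How high is the climb, then? What follows is electronic energy at ωB97M-V/def2-TZVP on geometries from B3LYP-D3(BJ)/def2-SVP in the gas phase wherever nothing else is named, with each barrier counted from the separated molecules. The calculation finds a barrier of 3.6 kcal/mol in electronic energy above the separated molecules at ωB97M-V/def2-TZVP//B3LYP-D3(BJ)/def2-SVP in the gas phase. The blind forecast of 12.0 kcal/mol for the barrier in electronic energy above the separated molecules at ωB97M-V/def2-TZVP//B3LYP-D3(BJ)/def2-SVP in the gas phase lies 8.4 kcal/mol over the calculated value.

That figure is only the first kind of energy a chemist might quote for this saddle point. Next comes a barrier of 4.3 kcal/mol in electronic energy with zero-point energy above the separated molecules at ωB97M-V/def2-TZVP//B3LYP-D3(BJ)/def2-SVP in the gas phase. After it stands a barrier of 4.1 kcal/mol in enthalpy above the separated molecules at ωB97M-V/def2-TZVP//B3LYP-D3(BJ)/def2-SVP in the gas phase. The free energy brings a barrier of 16.8 kcal/mol in free energy (harmonic, 1 atm) above the separated molecules at ωB97M-V/def2-TZVP//B3LYP-D3(BJ)/def2-SVP in the gas phase. A different handling of the low modes gives a barrier of 17.3 kcal/mol in free energy (low modes after Grimme, 1 atm) above the separated molecules at ωB97M-V/def2-TZVP//B3LYP-D3(BJ)/def2-SVP in the gas phase.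

The standard state is the reference concentration at which every species is counted when a free energy is quoted for dissolved molecules. Changing it gives a barrier of 14.9 kcal/mol in free energy (harmonic, 1 M) above the separated molecules at ωB97M-V/def2-TZVP//B3LYP-D3(BJ)/def2-SVP in the gas phase. The low-mode treatment on that footing gives a barrier of 15.4 kcal/mol in free energy (low modes after Grimme, 1 M) above the separated molecules at ωB97M-V/def2-TZVP//B3LYP-D3(BJ)/def2-SVP in the gas phase.

From where should the count start? The two partners can also sit together as a complex at the reactant end of the path, and that minimum is a zero of its own. Counted from the complex of the two partners the barrier in electronic energy at B3LYP-D3(BJ)/def2-SVP in the gas phase is 6.5 kcal/mol higher than counted from the separated molecules. The depth of the complex is no sharp number here: in a double-zeta basis close partners borrow each other's basis functions, and that lowers both the complex and the transition state by a few kcal/mol against the separated molecules. Now the same saddle point, seen from the complex itself. The calculation arrives at a barrier of 8.0 kcal/mol in electronic energy above the complex of the two partners at ωB97M-V/def2-TZVP//B3LYP-D3(BJ)/def2-SVP in the gas phase. The matching free energy is a barrier of 9.5 kcal/mol in free energy (low modes after Grimme, 1 atm) above the complex of the two partners at ωB97M-V/def2-TZVP//B3LYP-D3(BJ)/def2-SVP in the gas phase.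

Last comes where the step leads. The path has a -63.3 kcal/mol reaction energy in electronic energy between the minima at the two ends of the path at ωB97M-V/def2-TZVP//B3LYP-D3(BJ)/def2-SVP in the gas phase. The smaller basis has a -66.5 kcal/mol reaction energy in electronic energy between the minima at the two ends of the path at B3LYP-D3(BJ)/def2-SVP in the gas phase. The reaction has a -67.7 kcal/mol reaction energy in electronic energy between the separate, relaxed molecules of the two sides at ωB97M-V/def2-TZVP//B3LYP-D3(BJ)/def2-SVP in the gas phase. On the energy of the whole step, the blind forecast of -36.0 kcal/mol for the reaction energy in electronic energy between the separate, relaxed molecules of the two sides at ωB97M-V/def2-TZVP//B3LYP-D3(BJ)/def2-SVP in the gas phase lies 31.7 kcal/mol over the calculated value.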